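`CC(=O)[N:6]=[S@@:7](C(F)(F)F)[CH2:1][C:4](C)=[CH2:8]`

I start with the atoms around the reacting centre. S7 carries a trifluoromethyl group and is doubly bonded to N6. N6 carries an acetyl group. C1 is a methylene on S7, joined to C4. C4 bears a methyl group and a double bond to the methylene end C8. Here is the reaction: `CC(=O)[N:6]=[S@@:7](C(F)(F)F)[CH2:1][C:4](C)=[CH2:8]>>CC(=O)[N:6]([CH2:8][C:4](C)=[CH2:1])[S:7]C(F)(F)F`.

The step drawn here, read from left to right, is a [2,3] rearrangement of an allyl sulfilimine to an N-allyl sulfenamide.

On the right, N6 holds C8, the acetyl group and S7, and S7 keeps the trifluoromethyl group. I read the changes off the drawing. C8-N6 forms. C1-S7 breaks. C4-C1 rises to a double bond, and C8-C4 and N6-S7 each drop to a single bond.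

Now my questions. How high is the saddle point of this step above the reactant? Does that number change with the kind of energy? Does it change if I keep the geometries and change the level?

What follows is electronic energy at ωB97M-V/def2-TZVP on geometries from B3LYP-D3(BJ)/def2-SVP in the gas phase, with each barrier counted from the reactant at its lowest located minimum, wherever nothing else is named. The calculation finds a barrier of 22.6 kcal/mol at ωB97M-V/def2-TZVP//B3LYP-D3(BJ)/def2-SVP in the gas phase, in electronic energy, above the reactant at its lowest located minimum.

I go through the kinds of energy one at a time. Zero-point energy comes in, and I get a barrier of 21.7 kcal/mol at ωB97M-V/def2-TZVP//B3LYP-D3(BJ)/def2-SVP in the gas phase, in electronic energy with zero-point energy, above the reactant at its lowest located minimum. Next comes a barrier of 21.5 kcal/mol at ωB97M-V/def2-TZVP//B3LYP-D3(BJ)/def2-SVP in the gas phase, in enthalpy, above the reactant at its lowest located minimum. Back at the level of the geometries, at B3LYP-D3(BJ)/def2-SVP in the gas phase, enthalpy in place of electronic energy lowers the barrier, counted from the reactant at its lowest located minimum, by 1.1 kcal/mol.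

The free energy of activation is the difference in free energy between the saddle point and the reactant, the quantity that enters the rate constant of the step.

The harmonic treatment comes to a barrier of 22.7 kcal/mol at ωB97M-V/def2-TZVP//B3LYP-D3(BJ)/def2-SVP in the gas phase, in free energy (harmonic, 1 atm), above the reactant at its lowest located minimum. The other standard state gives a barrier of 22.7 kcal/mol at ωB97M-V/def2-TZVP//B3LYP-D3(BJ)/def2-SVP in the gas phase, in free energy (harmonic, 1 M), above the reactant at its lowest located minimum. At B3LYP-D3(BJ)/def2-SVP in the gas phase, free energy (harmonic, 1 atm) in place of electronic energy moves the barrier, counted from the reactant at its lowest located minimum, by 0.1 kcal/mol: the two values count as about the same. I turn to the low modes and find a barrier of 22.2 kcal/mol at ωB97M-V/def2-TZVP//B3LYP-D3(BJ)/def2-SVP in the gas phase, in free energy (low modes after Grimme, 1 atm), above the reactant at its lowest located minimum. The last entry of this kind is a barrier of 22.2 kcal/mol at ωB97M-V/def2-TZVP//B3LYP-D3(BJ)/def2-SVP in the gas phase, in free energy (low modes after Grimme, 1 M), above the reactant at its lowest located minimum.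

Now I hold the geometries still and swap the level. Keeping the structures of the saddle point and of the minima on both sides as B3LYP-D3(BJ)/def2-SVP gave them, the barrier in electronic energy above the reactant at its lowest located minimum in the gas phase is 12.5 kcal/mol at B3LYP-D3(BJ)/def2-SVP, 20.0 kcal/mol at PBE0-D3(BJ)/def2-TZVP, 18.0 kcal/mol at ωB97X-D/def2-SVP and 22.6 kcal/mol at ωB97M-V/def2-TZVP. I take two of these against the level that made the geometries. From B3LYP-D3(BJ)/def2-SVP to PBE0-D3(BJ)/def2-TZVP//B3LYP-D3(BJ)/def2-SVP the barrier, counted from the reactant at its lowest located minimum, rises by 7.5 kcal/mol; both barriers are in electronic energy in the gas phase. From B3LYP-D3(BJ)/def2-SVP to ωB97X-D/def2-SVP//B3LYP-D3(BJ)/def2-SVP the barrier, counted from the reactant at its lowest located minimum, rises by 5.5 kcal/mol; both barriers are in electronic energy in the gas phase.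

Where does the step lead? The path shows a reaction energy of -35.1 kcal/mol at B3LYP-D3(BJ)/def2-SVP in the gas phase, in electronic energy, between the minima at the two ends of the path. The step ends with a reaction energy of -29.1 kcal/mol at ωB97M-V/def2-TZVP//B3LYP-D3(BJ)/def2-SVP in the gas phase, in electronic energy, between the minima at the two ends of the path.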